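In `C/[CH:1]=[CH:3]/[O:9][C:4](N)=O>>C[CH:1]([C:4](N)=O)[CH:3]=[O:9]`, one bond has to be made and one broken: C4-C1 forms and C4-O9 breaks. What changes in this step is this: a carbon-carbon bond forms, a carbon-oxygen bond breaks, a carbon-oxygen single bond becomes a double bond and a carbon-carbon double bond becomes a single bond; the class of this step holds steps that start from one molecule, taken from a public data set and computed anew, that share one pattern of such changes with it. In the steps of one class the same bonds change and the same ones share an atom; the members have at most 10 non-hydrogen atoms. The reactant is an enol carbamate, drawn as the trans isomer of a double bond between C1 and C3. C1 carries the methyl group and one hydrogen. C3 carries one hydrogen and O9, the oxygen that links the alkene to the carbamate carbon C4. Besides O9, C4 bears a carbonyl oxygen and an amino group. The chain of C1, C3, O9 and C4 has C1 and C4 at its two ends, joined through C3 and O9. At the saddle point these reacting atoms form a ring of four atoms. C3-O9 rises to a double bond and C3-C1 drops to a single bond. The product is an open-chain molecule with an aldehyde and a primary amide on one carbon: C1 now bears the methyl group, one hydrogen, the aldehyde carbon C3 with O9 as its carbonyl oxygen, and the amide carbon C4. With these four different substituents, C1 is a stereocentre, drawn with no configuration. Counted from the minimum at the reactant end of the path: electronic energies, gas phase, geometries from B3LYP-D3(BJ)/def2-SVP throughout. This step's barrier reads 63.9 kcal/mol at M06-2X/def2-TZVP and 60.3 kcal/mol at ωB97M-V/def2-TZVP, a move by -3.6 kcal/mol. Of its class 82 steps are computed alike: for them that move has a median of -3.0 kcal/mol, and eight of ten lie between -3.8 kcal/mol and -1.1 kcal/mol: this step lies inside that span. For a next step computed alike expect the barrier at ωB97M-V/def2-TZVP within 1.9 kcal/mol of its barrier at M06-2X/def2-TZVP plus the class's median: it held in eight of ten or more of these steps. If nothing is added, this step's barrier at M06-2X/def2-TZVP is 3.6 kcal/mol off the one at ωB97M-V/def2-TZVP; the sum with the median, 60.9 kcal/mol, is 0.6 kcal/mol off, within the allowance. The 82 steps counted include this step.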